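The reactant `CC(C)([CH:8]=[O:4])[NH:6][CH2:5][CH3:9]` is a secondary amine. N6 carries an ethyl group, made of the methylene C5 and the methyl C9, and on its other side a quaternary carbon with two methyl groups. That same quaternary carbon bears the aldehyde group, C8 doubly bonded to O4. The products are `CC1(C)[CH:8]([OH:4])[NH:6]1`, a three-membered ring of N6, C8 and the quaternary carbon with a hydroxyl group on C8, and ethylene, `[CH2:9]=[CH2:5]`.

Which bonds must change can be read from these drawings. N6-C8 forms and O4-H9 forms. C9-H9 breaks and C5-N6 breaks. C8-O4 drops to a single bond, and C5-C9 rises to a double bond. The atoms H9, C9, C5, N6, C8 and O4 make up a ring of six at the transition state.

What would one expect from the structures alone? The forecaster reasoned that H9 has to leave a methyl carbon with no stabilising group on it, and that the new ring would place the product side above the reactant. The forecaster concluded that the barrier would be high and that the transition state would be late. On the sequence, the forecaster argued that hydrogen transfer to O4 should come first, since it would make C8 ready for attack by N6. It reasoned that C5-N6 would let go only once nitrogen is engaged with C8. The forecaster pictured a path in two stages across one saddle point.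

Two conventions are needed for the walk along the path. For the energies, energies are given in electronic energy at B3LYP-D3(BJ)/def2-SVP in the gas phase, unless something else is named, and a barrier is counted from the minimum at the reactant end of the path. For the bonds, bond orders are Wiberg bond orders in the IAO basis.

Where does the top of the path lie, and where do the four bonds stand there? The place to look is the ring of six reacting atoms, with H9 between C9 and O4 and with C5 moving off N6: 62% into the stretch of the path in which the bonds change, the electronic energy at B3LYP-D3(BJ)/def2-SVP in the gas phase stands at 78.4 kcal/mol above the minimum at the reactant end of the path; N6-C8 is 1.93 Å long (bond order 0.49), O4-H9 is 1.30 Å long (0.37), C9-H9 is 1.32 Å long (0.49), C5-N6 is 2.31 Å long (0.33). The climb to this point comes out as a 78.4 kcal/mol barrier in electronic energy above the minimum at the reactant end of the path at B3LYP-D3(BJ)/def2-SVP in the gas phase. A single-point energy on the same geometry gives an 82.2 kcal/mol barrier in electronic energy above the minimum at the reactant end of the path at ωB97M-V/def2-TZVP//B3LYP-D3(BJ)/def2-SVP in the gas phase. On the height, the blind forecast of 52.0 kcal/mol for the barrier in electronic energy above the minimum at the reactant end of the path at B3LYP-D3(BJ)/def2-SVP in the gas phase lies 26.4 kcal/mol under the calculated value.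

How is this saddle point placed between the two ends? The blind forecast that the transition state would be late does not hold: judged by how far the bond changes have come, the transition state is central.

Do the hydrogen and the ethyl carbon leave in a fixed sequence? At the saddle point itself, at the transition state, C5-N6 is further along than C9-H9. Along the path as a whole, the blind forecast that C9-H9 would change before C5-N6 along the path has the numbers leaning against it: they put C5-N6 ahead at the saddle point, though not by enough on every measure for a firm call.

What about the number of stages? The forecast that the path would run in two stages does not hold: the path runs in one stage.

What remains is the product end, where the thing to look at is the closing three-membered ring, the new hydroxyl group on C8 and the departing ethylene: 97% into the stretch of the path in which the bonds change, the electronic energy at B3LYP-D3(BJ)/def2-SVP in the gas phase stands at 51.5 kcal/mol above the minimum at the reactant end of the path; N6-C8 is 1.60 Å long (bond order 0.87), O4-H9 is 0.98 Å long (0.79), C9-H9 is 1.87 Å long (0.06), C5-N6 is 2.43 Å long (0.05).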